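Which bonds have to be made and which broken, by their atom labels, in `[CH2:9]=[S+:3][O-:2].O=C(C(F)(F)F)[C:1]1=[CH:4]CCC1>>O=C(C(F)(F)F)[C@@:1]12CCC[C@@H:4]1[O:2][S:3][CH2:9]2`? As drawn, from left to right, this step is a 1,3-dipolar cycloaddition of a sulfine (a thiocarbonyl oxide) to an alkene. The group on the reacting carbon of the ring sits under the dipole's middle atom, and the ring that holds the reacting double bond points away from that atom. Start with what is new on the product side: C9-C1 and O2-C4 form. What is gone? Two double bonds: C1-C4 drops to a single bond, and C9-S3 drops to a single bond. Who are the partners? The left-hand molecule is the sulfine, with a methylene end at C9, a positive charge drawn on S3 and a negative charge drawn on O2. The right-hand molecule is a cyclopentene, a five-membered carbon ring with its double bond between C1 and C4. What sits at those two carbons? C1 carries a ketone carbonyl group whose other substituent is a trifluoromethyl group, and C4 carries one hydrogen. And the product? It is one neutral molecule with two fused five-membered rings that share C1-C4. The new ring runs through C1, C9, S3, O2 and C4, and S3 carries no charge in it. C1 has four carbon neighbours: the carbonyl carbon, C9, C4 and a ring methylene. C4 has O2, its hydrogen, C1 and a ring methylene as neighbours.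

Only the level of the energy changes: the geometries are those of B3LYP-D3(BJ)/def2-SVP; electronic energies in the gas phase are used throughout; by reaction energy is meant the difference between the separate, relaxed molecules of the two sides. The reaction energy of this step is -42.6 kcal/mol at B3LYP-D3(BJ)/def2-SVP, -33.9 kcal/mol at ωB97M-V/def2-TZVP; that is a shift of +8.7 kcal/mol. Over 512 counted steps of this class, shifts run from +6.5 kcal/mol to +9.6 kcal/mol in eight cases of ten, with a median of +8.1 kcal/mol; this step, not one of those counted, lies inside that span. With a further step of this class in hand, add 8.1 kcal/mol to the value at B3LYP-D3(BJ)/def2-SVP, and the result estimates its reaction energy at ωB97M-V/def2-TZVP, allowing 1.6 kcal/mol, that span's farthest reach from its median; what the margin covers is the shift's spread among the counted steps, not the error of either level. For this step the rule yields -42.6 kcal/mol plus 8.1 kcal/mol, that is -34.5 kcal/mol; the calculation at ωB97M-V/def2-TZVP has -33.9 kcal/mol; the difference, 0.6 kcal/mol, is inside the margin.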